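The reactant `CN(C)[C:4]([O:7][C@H:2](Cl)[CH:9]=[CH2:1])=[CH2:6]` is read from its oxygen outward. O7 links two carbon fragments. On one side stands C4, which carries the dimethylamino group and is doubly bonded to the terminal methylene C6. On the other side stands C2, a stereocentre that bears chlorine and a vinyl group made of C9 and the terminal methylene C1. Counting along the chain gives C6, C4, O7, C2, C9, C1: six atoms with a double bond at either end and the oxygen bridge in the middle.

The product `CN(C)[C:4](=[O:7])[CH2:6][CH2:1]/[CH:9]=[CH:2]\Cl` tells which bonds must change. The two methylene ends are joined, so C6-C1 forms, and the bridge is cut, so O7-C2 breaks. Around these two events the drawn double bonds change places. C4-O7 rises to a double bond and becomes the carbonyl of a dimethylamide group, while C6-C4 drops to a single bond. C2-C9 rises to a double bond, now a chloroalkene with chlorine still on C2, while C9-C1 drops to a single bond. The whole step is `CN(C)[C:4]([O:7][C@H:2](Cl)[CH:9]=[CH2:1])=[CH2:6]>>CN(C)[C:4](=[O:7])[CH2:6][CH2:1]/[CH:9]=[CH:2]\Cl`.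

At the saddle point the reacting atoms form a ring of six atoms, and the optimised structure has it as a boat. The saddle point and the minima on both sides were optimised once, at B3LYP-D3(BJ)/def2-SVP, and every other level enters as a single point on those geometries.

Two things are open. How high is the barrier of this step? And by how much does the number depend on the level that is named beside it?

The convention for the energies comes in at this point: the level is B3LYP-D3(BJ)/def2-SVP in the gas phase and the energies are given in electronic energy, unless something else is named; a barrier is counted from the reactant at its lowest located minimum.

The shifts are taken with the change of functional at the same basis set, then with the triple-zeta basis set, then with the third functional. In the calculation, set against B3LYP-D3(BJ)/def2-SVP, PBE0-D3(BJ)/def2-SVP//B3LYP-D3(BJ)/def2-SVP raises the barrier, counted from the reactant at its lowest located minimum, by 1.9 kcal/mol, both in electronic energy in the gas phase. For the next level, set against B3LYP-D3(BJ)/def2-SVP, PBE0-D3(BJ)/def2-TZVP//B3LYP-D3(BJ)/def2-SVP raises the barrier, counted from the reactant at its lowest located minimum, by 1.4 kcal/mol, both in electronic energy in the gas phase. For the remaining level, set against B3LYP-D3(BJ)/def2-SVP, ωB97X-D/def2-TZVP//B3LYP-D3(BJ)/def2-SVP raises the barrier, counted from the reactant at its lowest located minimum, by 5.4 kcal/mol, both in electronic energy in the gas phase.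

The barriers themselves stand in the same order of levels: the barrier in electronic energy above the reactant at its lowest located minimum in the gas phase, always with the saddle point and the minima on both sides as optimised at B3LYP-D3(BJ)/def2-SVP, comes to 25.7 kcal/mol at B3LYP-D3(BJ)/def2-SVP, 27.6 kcal/mol at PBE0-D3(BJ)/def2-SVP, 27.2 kcal/mol at PBE0-D3(BJ)/def2-TZVP and 31.1 kcal/mol at ωB97X-D/def2-TZVP.

What of the energy between the two sides of the step? The geometry's own level yields a -33.6 kcal/mol reaction energy in electronic energy between the separate, relaxed molecules of the two sides at B3LYP-D3(BJ)/def2-SVP in the gas phase. The single points on the relaxed reactant and product come next, beginning with a -36.0 kcal/mol reaction energy in electronic energy between the separate, relaxed molecules of the two sides at PBE0-D3(BJ)/def2-SVP//B3LYP-D3(BJ)/def2-SVP in the gas phase. Then comes a -34.7 kcal/mol reaction energy in electronic energy between the separate, relaxed molecules of the two sides at PBE0-D3(BJ)/def2-TZVP//B3LYP-D3(BJ)/def2-SVP in the gas phase. The series closes with a -35.3 kcal/mol reaction energy in electronic energy between the separate, relaxed molecules of the two sides at ωB97X-D/def2-TZVP//B3LYP-D3(BJ)/def2-SVP in the gas phase.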